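Look at the two molecules before anything else. The diene `Br[C:1]([CH:5]=[CH2:8])=[CH2:3]` carries a bromine atom on C1, an inner carbon of the four-carbon chain, and both of its ends, C3 and C8, are plain methylene groups. The aldehyde `FC(F)(F)[CH:4]=[O:6]` has a trifluoromethyl group directly on C4, the carbonyl carbon, with O6 beside it.

What has to happen to reach `FC(F)(F)[C@@H:4]1[CH2:3][C:1](Br)=[CH:5][CH2:8][O:6]1`? You can read it off the drawings. C3-C4 forms and C8-O6 forms, and a six-membered ring with one oxygen atom is the result. C3-C1 drops to a single bond, C5-C8 drops to a single bond, and C4-O6 drops to a single bond. C1-C5 rises to a double bond, and the bromine stays on that new double bond. Notice also where the groups end up: C3 is the methylene end next to the carbon with bromine, and it joins the carbon that bears the trifluoromethyl group.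

And the saddle point? There the reacting atoms form a ring of six atoms, and the arrangement is exo. The saddle point and the minima on both sides were optimised at B3LYP-D3(BJ)/def2-SVP; every other level you will meet below is a single point on those geometries.

Now the questions. How high is the barrier, and how does that number depend on the level named with it? One convention before any number: what follows is electronic energy at B3LYP-D3(BJ)/def2-SVP in the gas phase wherever nothing else is named, with each barrier counted from the separated molecules.

Take the shifts one at a time, starting with the level that keeps the basis set of the geometry. In electronic energy in the gas phase, the change from B3LYP-D3(BJ)/def2-SVP to B3LYP/def2-SVP//B3LYP-D3(BJ)/def2-SVP raises the barrier, counted from the separated molecules, by 6.6 kcal/mol. What about the other basis set under the geometry's own method? In electronic energy in the gas phase, the change from B3LYP-D3(BJ)/def2-SVP to B3LYP-D3(BJ)/def2-TZVP//B3LYP-D3(BJ)/def2-SVP raises the barrier, counted from the separated molecules, by 4.2 kcal/mol. Next in line on that basis set, in electronic energy in the gas phase, the change from B3LYP-D3(BJ)/def2-SVP to PBE0-D3(BJ)/def2-TZVP//B3LYP-D3(BJ)/def2-SVP raises the barrier, counted from the separated molecules, by 1.4 kcal/mol. For the third level with this basis set, in electronic energy in the gas phase, the change from B3LYP-D3(BJ)/def2-SVP to ωB97M-V/def2-TZVP//B3LYP-D3(BJ)/def2-SVP raises the barrier, counted from the separated molecules, by 6.2 kcal/mol. One level remains, and for it, in electronic energy in the gas phase, the change from B3LYP-D3(BJ)/def2-SVP to ωB97X-D/def2-SVP//B3LYP-D3(BJ)/def2-SVP raises the barrier, counted from the separated molecules, by 3.7 kcal/mol.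

With the shifts in hand, you can take in the barriers themselves, in the same order of levels: on the geometries optimised at B3LYP-D3(BJ)/def2-SVP, the saddle point's and those of the minima on both sides, the barrier in electronic energy above the separated molecules in the gas phase comes to 11.2 kcal/mol at B3LYP-D3(BJ)/def2-SVP, 17.8 kcal/mol at B3LYP/def2-SVP, 15.3 kcal/mol at B3LYP-D3(BJ)/def2-TZVP, 12.6 kcal/mol at PBE0-D3(BJ)/def2-TZVP, 17.4 kcal/mol at ωB97M-V/def2-TZVP and 14.9 kcal/mol at ωB97X-D/def2-SVP.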